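Begin with me at the reactant end of the path, before any bond has started to change. Here is the reaction as drawn: `C[C:9]#[N+:5][CH2-:1].c1cncc([C:8]#[CH:7])c1>>C[C:9]1=[N:5][CH2:1][CH:7]=[C:8]1c1cccnc1`. You have two partners in front of you, and you read each in turn. In the left-hand one a methyl group sits on C9, C9 is joined by a triple bond to N5, and N5 is joined to C1. Now mark the formal charges: N5 carries a plus, and C1, a methylene end, carries a minus. In the right-hand partner a pyridine ring bears the alkyne at C8, and the triple bond runs from C8 to C7, the carbon that keeps its hydrogen.

The step drawn here, read from left to right, is a 1,3-dipolar cycloaddition of a nitrile ylide to an alkyne.

Now read across the arrow, atom by atom. On the right you find C9 joined to C8 and C1 joined to C7, and these are the two bonds that form, C9-C8 and C1-C7. C8-C7 and C9-N5, both triple on the left, stand as double bonds on the right. The pyridine ring stays on C8 and the methyl group stays on C9. Count the atoms of the new ring in the drawn product and you get five, with one nitrogen among them.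

Two conventions come next, and you need both from here on. Unless something else is named, barriers are counted from the complex of the two partners and given in electronic energy, in the gas phase, at B3LYP-D3(BJ)/def2-SVP, and the bond orders are of Wiberg's kind, in the IAO basis.

Now to the path, and to the four atoms that matter to you. How far apart do C9 and C8 stand at our next stop, and C1 and C7? Once 25% of the stretch of the path in which the bonds change lies behind, the electronic energy at B3LYP-D3(BJ)/def2-SVP in the gas phase has come to 9.1 kcal/mol above the complex of the two partners; C9-C8 measures 2.54 Å (bond order 0.13), C1-C7 measures 2.51 Å (0.19).

How high is the barrier that you have to cross? For the climb the calculation finds a barrier that comes to 9.2 kcal/mol above the complex of the two partners, in electronic energy at B3LYP-D3(BJ)/def2-SVP in the gas phase. Beside it stands a barrier that comes to 10.9 kcal/mol above the complex of the two partners, in electronic energy at ωB97M-V/def2-TZVP//B3LYP-D3(BJ)/def2-SVP in the gas phase.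

Where does the transition state lie? The transition state lies at 28% of the stretch of the path in which the bonds change. And how far have the forming bonds changed there? At the transition state the two forming bonds stand, on average, at 18% of their change in bond order; under 40% counts as early and over 60% as late, so it is early; the per cent of the stretch measures something else, the place on the way. Along the path the bonds change in one stage.

Now move on along the path to C9-C8 and C1-C7: how do they stand at the next stop? Once 48% of the stretch of the path in which the bonds change lies behind, the electronic energy at B3LYP-D3(BJ)/def2-SVP in the gas phase has come to 2.0 kcal/mol above the complex of the two partners; C9-C8 measures 2.30 Å (bond order 0.38), C1-C7 measures 2.15 Å (0.53). At 48% of that stretch the path is not yet at its end: the energy there lies 88.4 kcal/mol above the minimum at the product end of the path. The calculation gives a -86.4 kcal/mol reaction energy between the minima at the two ends of the path, in electronic energy at B3LYP-D3(BJ)/def2-SVP in the gas phase.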